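How far can somebody get with this step from the structures alone, and where did such a forecast land?

Let us begin with what the forecaster could see, and what it could not. It had the drawing, the bonds that change, the level and the medium, and it was shown no number from the calculation. Here is the drawing: `O=[N+]([O-])c1ccc([N:4]=[N+:2]=[N-:3])cc1.COC(=O)C[C:7]#[CH:6]>>COC(=O)C[c:7]1[n:3][n:2][n:4](-c2ccc([N+](=O)[O-])cc2)[cH:6]1`. As drawn, from left to right, this step is a 1,3-dipolar cycloaddition of an azide to an alkyne. Partner A is `[N-:3]=[N+:2]=[N:4]c1ccc([N+](=O)[O-])cc1`, which bears N2, N3 and N4, and partner B is `[CH:6]#[C:7]CC(=O)OC`, which bears C6 and C7.

Read the drawing atom by atom. N4 carries the nitrophenyl ring, N2 stands in the middle of the azide, and N3 is its free end. C6 is the alkyne carbon that bears the hydrogen. C7 carries the methylene group, and that methylene leads on to the ester group. Two new bonds form, N4-C6 and N3-C7. The product as drawn holds a five-membered ring of three nitrogens and two carbons.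

Now follow the reasoning from there. The forecaster reasoned that the nitrophenyl group would draw electron density from the azide. It thought that the saturated methylene would leave the alkyne an unactivated partner. The forecaster argued that the alkyne would have to bend and that the azide would have to lose its linearity. It judged that the pull of the nitrophenyl group would ease the barrier somewhat and that the bending would still keep the step slow. The forecaster concluded with one firm figure for the barrier. It expected both forming bonds to be long and close in length. The forecaster mistook N4 for the more electrophilic end, which in an azide is the free end, here N3, and it reasoned that C6 would be the more nucleophilic carbon, with N4-C6 the shorter bond of the two. It pictured a ring far from closed and reactants clearly bent toward the product, and it judged that the transition state would be central.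

Now let us turn to the calculation and take one question at a time. The path runs in one stage. The optimised saddle point has a single imaginary frequency of 325i cm-1. Start with the bond at the aryl nitrogen, where the structure has an N4-C6 distance of 2.27 Å at the transition state. The forecast of 2.17 Å for N4-C6 is 0.10 Å shorter than the calculated value and counts as a hit. The partner bond at the free end of the azide shows an N3-C7 distance of 2.13 Å. The forecast of 2.22 Å for N3-C7 is 0.09 Å longer than the calculated value and counts as a hit. Set side by side, N4-C6 at the transition state, 2.27 Å, is longer than N3-C7, 2.13 Å. The forecast that N4-C6 would be the shorter bond does not hold. For scale, the finished ring has an N4-C6 distance of 1.37 Å at the product end of the path and an N3-C7 distance of 1.37 Å. The vibration across the saddle point is worth a look too: of the stretching of the two forming bonds in the imaginary mode, N4-C6 makes up 26%, and of the stretching of the two forming bonds in the imaginary mode, N3-C7 makes up 74%.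

A distance tells one story, and counting bonds tells another, so let us do that next. For this question, by bond order is meant the Wiberg bond order in the IAO basis, by charge the IAO charge, at B3LYP-D3(BJ)/def2-SVP. The two new bonds show a bond order of 0.25 for N4-C6 at the transition state and a bond order of 0.31 for N3-C7. The old multiple bonds can be read in the same way, with a bond order of 2.11 for N2-N3 and a bond order of 2.54 for C6-C7. Put as progress, N4-C6 stands at 20% of its change in bond order, and N3-C7 stands at 24% of its change in bond order. On average the two forming bonds stand at 22% of their change in bond order. The same structure has a synchronicity of 0.92 at the transition state. The blind forecast that the transition state would be central does not hold: this is an early transition state.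

One more look at this structure, this time at the electrons between the two molecules: partner A has taken up 0.08 e of charge at the transition state, and partner B has given up 0.08 e of charge at the transition state.

That leaves the energies, which we kept back until the geometry was in hand. Here the level is ωB97M-V/def2-TZVP//B3LYP-D3(BJ)/def2-SVP in the gas phase, the energies are given in electronic energy with zero-point energy and a barrier is counted from the separated molecules, unless something else is named. Across the whole step the calculation arrives at a reaction energy that comes to -69.3 kcal/mol between the separate, relaxed molecules of the two sides, in electronic energy with zero-point energy at ωB97M-V/def2-TZVP//B3LYP-D3(BJ)/def2-SVP in the gas phase.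

Now the climb, which can be taken apart into its costs and its return. Partner by partner, the electronic distortion energy of partner B at B3LYP-D3(BJ)/def2-SVP in the gas phase, 7.5 kcal/mol, is smaller than that of partner A, 18.3 kcal/mol. Set against those costs stands an electronic interaction energy of -13.1 kcal/mol between the two distorted partners at the transition state at B3LYP-D3(BJ)/def2-SVP in the gas phase. The 18.3 kcal/mol of electronic energy to distort partner A, the 7.5 kcal/mol of electronic energy to distort partner B and the electronic interaction energy of -13.1 kcal/mol between them add up to the barrier of 12.7 kcal/mol in electronic energy above the separated molecules at B3LYP-D3(BJ)/def2-SVP in the gas phase.

Now for the figure you asked about. Last stands a barrier that comes to 19.2 kcal/mol above the separated molecules, in electronic energy with zero-point energy at ωB97M-V/def2-TZVP//B3LYP-D3(BJ)/def2-SVP in the gas phase. The blind forecast of 25.0 kcal/mol for the barrier in electronic energy with zero-point energy above the separated molecules at ωB97M-V/def2-TZVP//B3LYP-D3(BJ)/def2-SVP in the gas phase lies 5.8 kcal/mol over the calculated value.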